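Start with me at the reactant end of the path, and read the structures on the board. The step as drawn is `C1C[C:9](C2CC2)([C:1](=[O:5])[N-:3][Br:8])C1>>C1C[C:9](C2CC2)([N:3]=[C:1]=[O:5])C1.[Br-:8]`. As drawn, from left to right, this step is a Hofmann rearrangement of an N-haloamide anion to an isocyanate and a halide ion.

Take the left-hand side atom by atom. You have a four-membered ring, and one of its carbons also carries a three-membered ring. That carbon is C9. Its remaining bond goes to C1, the carbonyl carbon, which has a double bond to O5 and a single bond to N3. N3 carries the formal negative charge and holds Br8.

Now look at the right-hand side, `[O:5]=[C:1]=[N:3][C:9]1(C2CC2)CCC1` beside `[Br-:8]`. What has to happen? C9 moves from C1 to N3 and takes both rings with it, so C9-N3 forms and C9-C1 breaks. N3 parts from Br8, so N3-Br8 breaks and the halide ion stands alone. C1-N3 rises to a double bond, and O5 is double-bonded to C1 on both sides as drawn. All of that you can read off the drawing. How the path runs between the two sides is what the calculation has to tell you.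

Two conventions now. The bond orders are of Wiberg's kind, in the IAO basis. And unless something else is named, an energy here is an electronic energy at B3LYP-D3(BJ)/ma-def2-SVP (with p functions on hydrogen) in a conductor-like polarizable continuum model of water and a barrier is counted from the minimum at the reactant end of the path; the geometries were optimised in that medium too.

You can question the path one thing at a time. Where does the transition state lie? Early or late is judged here by the bond orders: on average the three forming and breaking bonds have come 41% of their way at the transition state (early under 40%, late over 60%), which makes it central; the place on the way, in per cent of the stretch, is a second measure. Put your finger on C9, C1, N3 and Br8: the point at 35% of the stretch of the path in which the bonds change has an electronic energy at B3LYP-D3(BJ)/ma-def2-SVP (with p functions on hydrogen) in a conductor-like polarizable continuum model of water of 12.6 kcal/mol above the minimum at the reactant end of the path, with 2.18 Å for C9-N3 (bond order 0.21), 1.77 Å for C9-C1 (0.54), 2.53 Å for N3-Br8 (0.34).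

How high is the climb? Computed, it comes out as a barrier of 12.6 kcal/mol at B3LYP-D3(BJ)/ma-def2-SVP (with p functions on hydrogen) in a conductor-like polarizable continuum model of water, in electronic energy, above the minimum at the reactant end of the path. Beside it the calculation places a barrier of 17.4 kcal/mol at ωB97M-V/def2-TZVP//B3LYP-D3(BJ)/ma-def2-SVP (with p functions on hydrogen) in a conductor-like polarizable continuum model of water, in electronic energy, above the minimum at the reactant end of the path.

How does C9-N3 stand against the two breaking bonds at the transition state? C9-C1 is further along than C9-N3 at the transition state, and at the transition state, N3-Br8 is further along than C9-N3. And do C9-N3 and the two breaking bonds change together or one after the other? Along the path C9-C1 changes before C9-N3, and along the path N3-Br8 changes before C9-N3. Along the path the bonds change in one stage.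

Turn now to C9-N3 and C9-C1 again: the point at 76% of the stretch of the path in which the bonds change has an electronic energy at B3LYP-D3(BJ)/ma-def2-SVP (with p functions on hydrogen) in a conductor-like polarizable continuum model of water of 15.8 kcal/mol below the minimum at the reactant end of the path, with 1.71 Å for C9-N3 (bond order 0.69), 2.10 Å for C9-C1 (0.11), 3.01 Å for N3-Br8 (0.01). The point at 76% of that stretch is not the path's end: its energy stands 31.0 kcal/mol above the minimum at the product end of the path. The calculation gives a -46.8 kcal/mol reaction energy at B3LYP-D3(BJ)/ma-def2-SVP (with p functions on hydrogen) in a conductor-like polarizable continuum model of water, in electronic energy, between the minima at the two ends of the path.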